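`FC(F)C[C:3](CC(F)F)=[O+:6][O-:2].C[OH:8]`

The question: starting from the structures, follow this step along its path and state where the transition state lies, how high the barrier stands and how the changing bonds move relative to one another.

The carbon C3 in `FC(F)C[C:3](CC(F)F)=[O+:6][O-:2]` carries two identical side chains, each a methylene group ending in a difluoromethyl group, and a double bond to O6. O6 has a formal positive charge and is also bonded to O2, which has a formal negative charge and no further neighbour. The other partner, `C[OH:8]`, has a methyl group and H8 on O8. The product `C[O:8][C:3](CC(F)F)(CC(F)F)[O:6][OH:2]` holds C3 with four single bonds: to O6, to O8 and to both side chains. O2 there carries the former H8, and the formal charges are gone. Written as one line, the step is `FC(F)C[C:3](CC(F)F)=[O+:6][O-:2].C[OH:8]>>C[O:8][C:3](CC(F)F)(CC(F)F)[O:6][OH:2]`.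

The step drawn here, read from left to right, is a gas-phase addition of the O-H bond of a single water or alcohol molecule across a carbonyl oxide.

Reading the two sides against each other, C3-O8 forms, O2-H8 forms, O8-H8 breaks, and C3-O6 drops to a single bond. H8 leaves O8 and ends up on O2, while O8 keeps its methyl group and takes C3 as a new neighbour. What remains open is the height of the climb and the way these bonds move relative to one another. Two conventions apply to the numbers. What follows is electronic energy at B3LYP-D3(BJ)/def2-SVP in the gas phase wherever nothing else is named, with each barrier counted from the complex of the two partners. Bond orders are Wiberg bond orders in the IAO basis.

Where on the path does the transition state lie? The transition state comes at 43% of the stretch of the path in which the bonds change. The bonds to look at there are C3-O8, O2-H8 and O8-H8: 43% into the stretch of the path in which the bonds change, the electronic energy at B3LYP-D3(BJ)/def2-SVP in the gas phase stands at 7.4 kcal/mol above the complex of the two partners; C3-O8 is 2.00 Å long (bond order 0.34), O2-H8 is 1.40 Å long (0.32), O8-H8 is 1.10 Å long (0.56). For this transition state the calculation gives a barrier in electronic energy above the complex of the two partners at B3LYP-D3(BJ)/def2-SVP in the gas phase that comes to 7.4 kcal/mol. Beside it stands a barrier in electronic energy above the complex of the two partners at ωB97M-V/def2-TZVP//B3LYP-D3(BJ)/def2-SVP in the gas phase that comes to 8.5 kcal/mol.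

How far have the bond changes come at the transition state? Judged by how far the bond changes have come at the transition state, 32% on average (under 40% early, over 60% late), the transition state is early; the per cent of the stretch says where it lies on the way, which is another measure.

Do O2-H8 and O8-H8 change one after the other or as a pair? Along the path O2-H8 and O8-H8 change together. Along the path the bonds change in one stage.

At which point of the stretch does each of the three bonds reach the midpoint of its change? C3-O8 reaches half of its change at 51% of the stretch of the path in which the bonds change; O2-H8 reaches half of its change at 49% of that stretch; O8-H8 reaches half of its change at 49% of that stretch.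

Then look again at C3-O8, O2-H8 and O8-H8: 97% into the stretch of the path in which the bonds change, the electronic energy at B3LYP-D3(BJ)/def2-SVP in the gas phase stands at 22.3 kcal/mol below the complex of the two partners; C3-O8 is 1.49 Å long (bond order 0.89), O2-H8 is 0.98 Å long (0.80), O8-H8 is 1.85 Å long (0.07). The point at 97% of that stretch is not the path's end: its energy stands 6.3 kcal/mol above the minimum at the product end of the path. The path has a reaction energy of -28.6 kcal/mol in electronic energy between the minima at the two ends of the path at B3LYP-D3(BJ)/def2-SVP in the gas phase.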